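Student: In this exchange between `C=[C:6](C)[NH2:4]` and `C=[CH:8][N:9](N)N`, which bonds change, and what does the saddle point look like?

Tutor: Two bonds form, C6-N9 and N4-C8. Two bonds break, C6-N4 and N9-C8. The labelled equation is `C=[C:6](C)[NH2:4].C=[CH:8][N:9](N)N>>C=[C:6](C)[N:9](N)N.C=[CH:8][NH2:4]`. In the reactants, C6 is a vinylic carbon that carries a methyl group and the amino nitrogen N4. C8 is a vinylic carbon with one hydrogen, and it is bonded to N9, a nitrogen that bears two further amino groups. In the products the two nitrogen groups have changed places: N9 sits on C6 and N4 sits on C8. The four reacting atoms C6, N4, C8 and N9 form a ring of four atoms at the transition state. What is open from the drawing alone? How long is each of the four bonds at the saddle point, which of them has changed by the greater share, and how high is the barrier?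

The energies are electronic energies at B3LYP-D3/TZVP in the gas phase, each side as the set optimised it, each molecule on its own: the energies and the saddle point come from the RGD1 data set, which assigned the saddle point to this reaction with a trained classifier and reports no path followed from it at a DFT level. Ours are the bond orders (Wiberg, IAO basis) and the IAO charges, at B3LYP-D3(BJ)/def2-SVP on the set's geometries.

Take the distances in the four-membered ring. The optimised saddle point has lengths of 1.95 Å for C6-N9 and 1.49 Å for N4-C8 and 1.53 Å for C6-N4 and 2.07 Å for N9-C8 at the transition state. The bond orders can be asked the same question, pair by pair. Of the two forming bonds, the bond order of N4-C8 at the transition state, 0.91, is larger than that of C6-N9, 0.41. Of the two breaking bonds, the bond order of N9-C8 at the transition state, 0.30, is smaller than that of C6-N4, 0.85.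

How far has each bond come, as a share of its own change? On the two bonds at C8: N4-C8 has made 79% of its change in bond order at the transition state, and N9-C8 has made 74% of its change in bond order. On the two bonds at C6: C6-N9 has made 37% of its change in bond order, and C6-N4 has made 25% of its change in bond order. For the two forming bonds, N4-C8 is further along than C6-N9 at the transition state. For the two breaking bonds, at the transition state, C6-N4 is less advanced than N9-C8. Where does the saddle point stand between the two sides? Here the four forming and breaking bonds have made 54% of their change in bond order on average at the transition state, and this is a central transition state.

Now the energies. The calculation finds a 72.1 kcal/mol barrier above the separate reactants. Comparing the two sides gives a reaction energy that comes to 2.0 kcal/mol. The way back has a reverse barrier above the separate products that comes to 70.2 kcal/mol.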